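Start with what the drawings show. One partner is ethane, `C[CH3:7]`: C7 is a primary carbon that carries a methyl group and the hydrogen H7, with no heteroatom anywhere near. The other partner is `[H]/N=[CH:3]\[CH:9]=O`, in which the imine carbon C3 is joined directly to the aldehyde carbon C9; C3 is doubly bonded to nitrogen and C9 doubly bonded to oxygen. The products are `C[CH2:7][CH:9]=O` and `[CH2:3]=N`. To get there the ethyl carbon has to end up on the aldehyde carbon and the hydrogen on the imine carbon. In terms of bonds, H7-C3 forms and C7-C9 forms, while C7-H7 breaks and C9-C3 breaks. The reacting atoms C7, H7, C3 and C9 make a ring of four atoms at the transition state.

What would one expect from these drawings alone? The forecaster reasoned that a four-centre swap of two single bonds should find poor orbital overlap. It thought that the imine carbon and its nitrogen could help the hydrogen across. It reasoned that C7 would have to bring electrons to C9 while giving up H7 with its electrons, so that C7 should find no real support. The forecaster judged the ethane bond to hydrogen to be strong and unpolarised, so it expected a barrier well beyond that of ordinary polar steps. The forecaster expected the light hydrogen to move off C7 before the carbons C7 and C9 would draw close. From that offset it pictured a path that would run in two stages through one saddle. The forecaster thought bond making and bond breaking to be about balanced in energy, so the saddle should sit midway.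

Now the path itself, from the reactant end. Two conventions are needed: barriers are counted from the complex of the two partners; unless something else is named they are given in electronic energy, in the gas phase, at B3LYP-D3(BJ)/def2-SVP, and by bond order is meant the Wiberg bond order in the IAO basis, by charge the IAO charge. A good place to stop on the way to the top is where the two carbons C7 and C9 are already within reach of each other, and the thing to check there is where H7 stands: at 26% of the stretch of the path in which the bonds change the electronic energy at B3LYP-D3(BJ)/def2-SVP in the gas phase is 46.8 kcal/mol above the complex of the two partners, with H7-C3 at 1.90 Å (bond order 0.02), C7-C9 at 2.12 Å (0.16), C7-H7 at 1.10 Å (0.72), C9-C3 at 1.70 Å (0.81).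

The next thing to look at is the top. The climb comes out as a 78.8 kcal/mol barrier in electronic energy above the complex of the two partners at B3LYP-D3(BJ)/def2-SVP in the gas phase. A single-point check on the same geometry returns an 80.5 kcal/mol barrier in electronic energy above the complex of the two partners at ωB97M-V/def2-TZVP//B3LYP-D3(BJ)/def2-SVP in the gas phase. On the height, the blind forecast of 72.0 kcal/mol for the barrier in electronic energy above the complex of the two partners at B3LYP-D3(BJ)/def2-SVP in the gas phase came out 6.8 kcal/mol too low. As for where the saddle sits, the blind forecast that the transition state would be central holds: judged by how far the bond changes have come, the transition state is central.

How do the four bonds share out the work around the top? C7-H7 is further along than C7-C9 at the transition state. Concerning the sequence along the whole path, the blind forecast that C7-H7 would change before C7-C9 along the path has the bond orders leaning in its favour: they put C7-H7 ahead, though the distances at the first stop point the other way, so that bond does not lead by enough on every measure for a firm call. The forecast that the path would run in two stages does not hold: the path has a single stage.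

On the product side the same four distances are worth a second reading, now with the attention on how H7 sits at C3 and how C9 stands toward C3: at 77% of the stretch of the path in which the bonds change the electronic energy at B3LYP-D3(BJ)/def2-SVP in the gas phase is 46.7 kcal/mol above the complex of the two partners, with H7-C3 at 1.11 Å (bond order 0.72), C7-C9 at 1.72 Å (0.85), C7-H7 at 1.90 Å (0.02), C9-C3 at 2.10 Å (0.15).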